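What happens to this open chain, with its methoxy group at one end and its alkene at the other, when it closes into two rings?

Let us start with the drawing: `CO/[CH:4]=[CH:9]/[CH:1]=[CH:3]/COC[CH:6]=[CH2:7]>>CO[C@@H:4]1[CH2:7][C@H:6]2COC[C@@H:3]2[CH:1]=[CH:9]1`. The methoxy group sits on C4, which is double-bonded to C9. C9 is joined to C1, and C1 is double-bonded to C3. C3 carries a tether of three atoms, a methylene, the ether oxygen and another methylene, and this tether ends on C6. C6 is double-bonded to C7, a methylene end.

The step drawn here, read from left to right, is an intramolecular Diels-Alder reaction.

In the drawing, two bonds form, C3-C6 and C4-C7. C1-C9 rises to a double bond, while C3-C1, C9-C4 and C6-C7 each drop to a single bond. The molecule on the right has a six-membered carbon ring fused to a five-membered ring that holds the oxygen.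

Now think as someone would who has only these structures. The forecaster reasoned that the methoxy group would activate the diene C4, C9, C1, C3. It reasoned that the alkene would bring no acceptor to match. The forecaster expected the tether to make up for this by holding the partners close, but the trans arrangement should add some cost. It concluded that the barrier should sit above that of an activated intermolecular case. The forecaster argued that C3 would be electron-rich and held closest by the tether, so C3-C6 should change before C4-C7. The forecaster pictured a single concerted stage with no intermediate. The forecaster judged that the transition state would be central, with both bonds partly formed.

Now we can walk along the path. For everything that comes next, the level is B3LYP-D3(BJ)/def2-SVP in the gas phase, the energies are given in electronic energy and a barrier is counted from the minimum at the reactant end of the path, unless something else is named. The bond orders are of Wiberg's kind, in the IAO basis and the charges are IAO charges.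

Keep an eye on C3-C6 and C4-C7 along the path: the point at 23% of the stretch of the path in which the bonds change has an electronic energy at B3LYP-D3(BJ)/def2-SVP in the gas phase of 14.3 kcal/mol above the minimum at the reactant end of the path, with 2.39 Å for C3-C6 (bond order 0.14), 2.55 Å for C4-C7 (0.11).

Where does the transition state lie? The transition state lies at 47% of the stretch of the path in which the bonds change. The blind forecast that the transition state would be central does not hold: at the transition state the two forming bonds stand, on average, at 38% of their change in bond order; under 40% counts as early and over 60% as late, so it is early; the per cent of the stretch measures something else, the place on the way.

How high is that saddle point? The calculation gives a barrier of 23.5 kcal/mol in electronic energy above the minimum at the reactant end of the path at ωB97M-V/def2-TZVP//B3LYP-D3(BJ)/def2-SVP in the gas phase. The path itself has a barrier of 19.3 kcal/mol in electronic energy above the minimum at the reactant end of the path at B3LYP-D3(BJ)/def2-SVP in the gas phase. The blind forecast of 26.0 kcal/mol for the barrier in electronic energy above the minimum at the reactant end of the path at B3LYP-D3(BJ)/def2-SVP in the gas phase was 6.7 kcal/mol too high.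

Do C3-C6 and C4-C7 change together or one after the other? C3-C6 is half changed at 53% of the stretch of the path in which the bonds change, and C4-C7 is half changed at 57% of that stretch. The blind forecast that C3-C6 would change before C4-C7 along the path stays open: the calculation does not settle it. As to the course of the bond changes, the forecast that the path would run in one stage holds: along the path the bonds change in one stage.

Return to C3-C6 and C4-C7 once more: the point at 99% of the stretch of the path in which the bonds change has an electronic energy at B3LYP-D3(BJ)/def2-SVP in the gas phase of 16.3 kcal/mol below the minimum at the reactant end of the path, with 1.58 Å for C3-C6 (bond order 0.94), 1.71 Å for C4-C7 (0.91).

From the point at 99% of that stretch the energy has 14.2 kcal/mol yet to fall to the minimum at the product end of the path. The step has a reaction energy of -30.5 kcal/mol in electronic energy between the minima at the two ends of the path at B3LYP-D3(BJ)/def2-SVP in the gas phase.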